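Take a look at this step with me, and read it from left to right: `CC[C@H:8]1[C:7](=O)[CH:1]=[C:2]1C>>CC/[CH:8]=[C:2](/C)[CH:1]=[C:7]=O`.

What would strike you at first sight? The forecaster thought of a four-membered ring with a carbon-carbon double bond and a ketone in it, a ring that should unfold into a conjugated open chain.

Now read the labels with me. C8 carries the ethyl group and a hydrogen, and it is joined to C7 and C2. C7 is the carbonyl carbon and is also joined to C1. C1 and C2 share the double bond of the ring, and the methyl group sits on C2. On the right-hand side, C7 is the central carbon of a ketene. So what changes? C7-C8 breaks, C7-C1 rises to a double bond, C2-C8 rises to a double bond, and C1-C2 drops to a single bond.

The step drawn here, read from left to right, is an electrocyclic ring opening of a cyclobutenone to a vinylketene.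

How high should the climb be? The forecaster reasoned that the carbonyl group would make this opening easier than that of a ring lacking it, since the oxygen lone pair should help the developing ketene. It reasoned that the methyl group should ease the climb a little by stabilising the developing diene. The forecaster judged the barrier from those two effects.

And what should the transition state look like? The forecaster pictured the breaking bond stretched there, with the ring partly twisted. It reasoned that the two ends of the step should lie close in energy, and that the transition state should therefore sit midway along the path.

You have the forecast in hand, so let us turn to the calculation. Unless something else is named, an energy here is a free energy (low modes after Grimme, 1 atm) at ωB97M-V/def2-TZVP on geometries from B3LYP-D3(BJ)/def2-SVP in the gas phase, and a barrier is counted from the reactant at its lowest located minimum.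

What does the climb come to? The calculation gives a 30.2 kcal/mol barrier in free energy (low modes after Grimme, 1 atm) above the reactant at its lowest located minimum at ωB97M-V/def2-TZVP//B3LYP-D3(BJ)/def2-SVP in the gas phase. The blind forecast of 27.0 kcal/mol for the barrier in free energy (low modes after Grimme, 1 atm) above the reactant at its lowest located minimum at ωB97M-V/def2-TZVP//B3LYP-D3(BJ)/def2-SVP in the gas phase came out 3.2 kcal/mol too low.

And the step as a whole? Its two sides are linked by a -0.9 kcal/mol reaction energy in free energy (low modes after Grimme, 1 atm) between the separate, relaxed molecules of the two sides at ωB97M-V/def2-TZVP//B3LYP-D3(BJ)/def2-SVP in the gas phase.

Next, take the breaking bond itself. The optimised structures have C7-C8 at 1.57 Å at the reactant end of the path and C7-C8 at 2.12 Å at the transition state. The forecast of 2.10 Å for C7-C8 came out 0.02 Å too short, which counts as a hit.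

How far have the bonds come at that point? The bond orders are of Wiberg's kind, in the IAO basis and the charges are IAO charges, at B3LYP-D3(BJ)/def2-SVP. C7-C8 stands at 59% of its change in bond order at the transition state, with a bond order of 0.41 for C7-C8. Around the ring you find a bond order of 1.36 for C7-C1, a bond order of 1.32 for C2-C8 and a bond order of 1.36 for C1-C2.

What about the atoms at the ends of the breaking bond? The carbonyl carbon carries 0.37 e on C7 at the reactant end of the path and 0.40 e on C7 at the transition state. The ethyl-bearing carbon carries -0.16 e on C8 at the reactant end of the path and -0.22 e on C8 at the transition state.

The path has a single stage. As for where the transition state sits along that path, the blind forecast that the transition state would be central holds: this is a central transition state.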